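`COC(=O)[c:9]1[n:6][n:5][n:7](-c2cccc(F)c2)[n:2]1`

The ring carbon C9 carries a methyl ester group. The ring nitrogen N7 carries a phenyl group with a fluorine in the meta position. Between these two atoms stands N2. N5 and N6 form the far side of the five-membered ring, with N6 bonded to C9 and N5 bonded to N7.

What does the step do to this ring? The reaction as drawn is `COC(=O)[c:9]1[n:6][n:5][n:7](-c2cccc(F)c2)[n:2]1>>COC(=O)[C:9]#[N+:2][N-:7]c1cccc(F)c1.[N:6]#[N:5]`.

As drawn, from left to right, this step is a loss of dinitrogen from a 2,5-disubstituted tetrazole to a nitrile imine.

Two ring bonds break, C9-N6 and N7-N5, and the N5-N6 unit leaves as dinitrogen.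

What should this cost? The forecaster reasoned that the ring would have to give up its delocalization. It reasoned that both bonds would have to stretch in a single transition state. The forecaster expected the new dipole to be poorly conjugated at that point. It expected the ester group and the aryl group on nitrogen to ease the barrier slightly. Neither group should change the character of the step.

What should the balance of the whole step be? Dinitrogen should pay back part of the cost of the ring bonds and the lost delocalization. The forecaster expected the charge-separated product to leave the electronic energy uphill all the same.

How high is the climb in the calculation? What follows is electronic energy at ωB97M-V/def2-TZVP on geometries from B3LYP-D3(BJ)/def2-SVP in the gas phase wherever nothing else is named, with each barrier counted from the reactant at its lowest located minimum. The calculation gives a 43.9 kcal/mol barrier in electronic energy above the reactant at its lowest located minimum at ωB97M-V/def2-TZVP//B3LYP-D3(BJ)/def2-SVP in the gas phase. The blind forecast of 38.0 kcal/mol for the barrier in electronic energy above the reactant at its lowest located minimum at ωB97M-V/def2-TZVP//B3LYP-D3(BJ)/def2-SVP in the gas phase came out 5.9 kcal/mol too low.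

How far does that number move with the method? The barrier in electronic energy above the reactant at its lowest located minimum in the gas phase, always with the saddle point and the minima on both sides as optimised at B3LYP-D3(BJ)/def2-SVP, comes to 35.0 kcal/mol at B3LYP-D3(BJ)/def2-SVP, 35.3 kcal/mol at B3LYP/6-31G(d), 42.1 kcal/mol at M06-2X/def2-TZVP and 43.9 kcal/mol at ωB97M-V/def2-TZVP. Against the level that made the geometries, going from B3LYP-D3(BJ)/def2-SVP to B3LYP/6-31G(d)//B3LYP-D3(BJ)/def2-SVP, in electronic energy in the gas phase, moves the barrier, counted from the reactant at its lowest located minimum, by 0.3 kcal/mol, which counts as about the same. In the other comparison, going from B3LYP-D3(BJ)/def2-SVP to M06-2X/def2-TZVP//B3LYP-D3(BJ)/def2-SVP, in electronic energy in the gas phase, raises the barrier, counted from the reactant at its lowest located minimum, by 7.1 kcal/mol.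

Where does the step lead? The step ends with a 17.0 kcal/mol reaction energy in electronic energy between the minima at the two ends of the path at ωB97M-V/def2-TZVP//B3LYP-D3(BJ)/def2-SVP in the gas phase. Beside it stands a 14.2 kcal/mol reaction energy in electronic energy between the minima at the two ends of the path at B3LYP-D3(BJ)/def2-SVP in the gas phase. Next comes a 19.2 kcal/mol reaction energy in electronic energy between the separate, relaxed molecules of the two sides at ωB97M-V/def2-TZVP//B3LYP-D3(BJ)/def2-SVP in the gas phase. The blind forecast of 18.0 kcal/mol for the reaction energy in electronic energy between the separate, relaxed molecules of the two sides at ωB97M-V/def2-TZVP//B3LYP-D3(BJ)/def2-SVP in the gas phase came out 1.2 kcal/mol too low, which counts as a hit.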